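Two molecules are drawn at the start, `C[C:4]#[N+:1][CH2-:5]` and `CC/[CH:6]=[CH:7]/[N+](=O)[O-]`. One is a short chain running from the methylene end C5 through N1 to C4, and C4 carries a methyl group; C5 bears the formal negative charge and N1 the formal positive one. The other has a carbon-carbon double bond between C6 and C7: C6 carries an ethyl group and a hydrogen, while C7 carries the nitro group and a hydrogen. Each molecule thus has two distinct ends, and two pairings are possible. In one pairing, `C[C:4]#[N+:1][CH2-:5].CC/[CH:6]=[CH:7]/[N+](=O)[O-]>>CC[C@H:6]1[C:4](C)=[N:1][CH2:5][C@@H:7]1[N+](=O)[O-]`, C4-C6 and C5-C7 form; in the other, `C[C:4]#[N+:1][CH2-:5].CC/[CH:6]=[CH:7]/[N+](=O)[O-]>>CC[C@@H:6]1[CH2:5][N:1]=[C:4](C)[C@H:7]1[N+](=O)[O-]`, C4-C7 and C5-C6 form. On either path C6-C7 drops to a single bond, and N1-C4 drops from a triple to a double bond. Each product as drawn is a five-membered ring with one carbon-nitrogen double bond, and the methyl group stays on the carbon of that double bond. What differs is the neighbour of the nitro-bearing carbon: a ring methylene in one product, and the carbon bearing the methyl group in the other.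

From the structures alone, the forecaster reasoned that the nitro group would drain the double bond. It reasoned that C6 would be the best acceptor, with the developing negative charge then sitting next to the nitro group on C7. The forecaster argued that the highest occupied orbital of the other molecule would be concentrated on C4, and that C4 would be the better donor of its two ends. The strongest bonding should then fall between C4 and C6, with C5 closing onto C7 in a lagging fashion. The reverse pairing would set the weaker donor on the better acceptor and the stronger donor on the worse one. The forecaster expected that the path bonding the nitro-bearing carbon to the unsubstituted methylene would have the lower barrier.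

Energies are given in electronic energy at ωB97M-V/def2-TZVP//B3LYP-D3(BJ)/def2-SVP in the gas phase, unless something else is named, and a barrier is counted from the separated molecules. The blind forecast that the nitro-bearing carbon at unsubstituted carbon path would have the lower barrier does not hold: the barrier in electronic energy above the separated molecules at ωB97M-V/def2-TZVP//B3LYP-D3(BJ)/def2-SVP in the gas phase on the nitro-bearing carbon at substituted carbon path, -0.8 kcal/mol, and that on the nitro-bearing carbon at unsubstituted carbon path, -1.6 kcal/mol, are about the same.

What do the new bonds look like at each saddle point? By bond order is meant the Wiberg bond order in the IAO basis, at B3LYP-D3(BJ)/def2-SVP. Take the path that pairs C4 with C6 and C5 with C7. At its saddle point, C5-C7 at the transition state of the nitro-bearing carbon at unsubstituted carbon path, 2.86 Å, is longer than C4-C6, 2.33 Å. Of the same two bonds, C4-C6 stands at 23% of its change in bond order at the transition state of the nitro-bearing carbon at unsubstituted carbon path, and C5-C7 stands at 10% of its change in bond order. Now the path that pairs C4 with C7 and C5 with C6. In the optimised structure, C5-C6 at the transition state of the nitro-bearing carbon at substituted carbon path, 2.50 Å, is shorter than C4-C7, 2.57 Å. Here, C4-C7 stands at 11% of its change in bond order at the transition state of the nitro-bearing carbon at substituted carbon path, and C5-C6 stands at 23% of its change in bond order. As for the position of the saddle point along each path, the transition state is early in both paths.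

Set side by side, the barrier in electronic energy above the separated molecules at ωB97M-V/def2-TZVP//B3LYP-D3(BJ)/def2-SVP in the gas phase of the nitro-bearing carbon at unsubstituted carbon path and that of the nitro-bearing carbon at substituted carbon path lie 0.8 kcal/mol apart, which counts as about the same. The nitro-bearing carbon at unsubstituted carbon path and the nitro-bearing carbon at substituted carbon path lie too close to name a winner.

From the saddle points the two paths run on to their rings. For the two products, the reaction energy in electronic energy between the separate, relaxed molecules of the two sides at ωB97M-V/def2-TZVP//B3LYP-D3(BJ)/def2-SVP in the gas phase on the nitro-bearing carbon at substituted carbon path, -78.2 kcal/mol, and that on the nitro-bearing carbon at unsubstituted carbon path, -79.1 kcal/mol, are about the same. Returning to the two barriers, the barrier in electronic energy above the separated molecules at B3LYP-D3(BJ)/def2-SVP in the gas phase on the nitro-bearing carbon at substituted carbon path, -4.5 kcal/mol, and that on the nitro-bearing carbon at unsubstituted carbon path, -5.0 kcal/mol, are about the same.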